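`C[SiH:4](C)[O:9]/[CH:3]=[CH:1]\[C:6](c1ccc(C#N)cc1)=[O:2]`

A silicon atom, Si4, carrying two methyl groups and one hydrogen sits on O9 at one end of the reactant, and a para-cyanophenyl group sits on C6 at the other end: `C[SiH:4](C)[O:9]/[CH:3]=[CH:1]\[C:6](c1ccc(C#N)cc1)=[O:2]>>C[SiH:4](C)[O:2]/[C:6](c1ccc(C#N)cc1)=[CH:1]\[CH:3]=[O:9]`. The step drawn here, read from left to right, is a 1,5-shift of a silyl group between the two oxygens of a silyl enol ether of a 1,3-dicarbonyl compound.

In the reactant, O9 links Si4 to C3, and C3 carries one hydrogen. C3 is double-bonded to C1, which also carries one hydrogen, and the drawing puts O9 and C6 on the same side of that double bond. C6 is a ketone carbon: it holds O2 as its carbonyl oxygen, with C1 on one side and the aryl ring on the other. The cyano group stands on that six-membered ring, opposite the ring carbon joined to C6.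

Si4 passes from O9 to O2: O9-Si4 breaks and O2-Si4 forms. O2-C6 drops to a single bond, and C6-C1 rises to a double bond. C1-C3 drops to a single bond, and C3-O9 rises to a double bond. In the product, C3 is an aldehyde carbon with O9 as its carbonyl oxygen. O2 now links Si4 to C6, which holds the aryl ring, and the drawing puts O2 and C3 on the same side of the double bond between C6 and C1.

The zero of every barrier is the reactant at its lowest located minimum; the geometries are those optimised in the gas phase, and a solvent model enters by single-point energies on them; one level serves throughout, B3LYP-D3(BJ)/def2-SVP, and the energies are electronic. For this step the calculation gives a barrier of 7.2 kcal/mol in a conductor-like polarizable continuum model of acetonitrile and of 7.0 kcal/mol in the SMD (solvation model based on density) continuum model of acetonitrile; that makes a shift of -0.2 kcal/mol. Taking the 171 counted steps of the class together, this change of model moves the barrier by -0.2 kcal/mol in the median; -0.3 kcal/mol to -0.2 kcal/mol covers eight of ten steps; this step, itself counted, lies at the upper edge of that span. Should a further step of the class come up, take 0.2 kcal/mol off its barrier in the conductor-like model of acetonitrile to estimate the one in the SMD model of acetonitrile; the margin that goes with the estimate is 0.1 kcal/mol (so far does the span reach from its median); the margin is on the shift alone, not on how true either model is. Put to this step, the rule gives 7.2 kcal/mol less 0.2 kcal/mol, or 7.0 kcal/mol: to the tenth the barrier computed in the SMD model of acetonitrile; had nothing been taken off, 0.2 kcal/mol would lie between the two.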